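`Fc1cc(F)cc([C:4]#[N+:5][S-:2])c1.FC(F)(F)[C:3]#[CH:7]`

Note to self, for rereading later. One position varies here: the group on C4. Six groups are tried on it: 3,5-difluorophenyl, dimethoxymethyl, isobutyl, methoxymethyl, cyclobutyl, and a five-membered ring with two oxygens, joined through the carbon between them. The partner is the same alkyne every time, `C#CC(F)(F)F`.

Shared core first, with the 3,5-difluorophenyl member as the worked example: `Fc1cc(F)cc([C:4]#[N+:5][S-:2])c1.FC(F)(F)[C:3]#[CH:7]>>Fc1cc(F)cc(-[c:4]2[n:5][s:2][c:3](C(F)(F)F)[cH:7]2)c1`. Walk through the left side. C4 bears the varied group and is triple-bonded to N5. N5 bears the formal positive charge, and S2, bonded to N5, bears the formal negative one. So the reacting unit is a chain of three atoms: C4, N5, S2. On the alkyne, C3 bears the trifluoromethyl group and C7 bears the hydrogen. Two bonds form: C4-C7 and S2-C3. No bond breaks in the drawn structures. C4-N5 and C7-C3 start as triple bonds and end as bonds of the new ring. The product has a five-membered ring with one sulfur, one nitrogen and three carbons. Going round it from the varied group: C4, N5, S2, C3, C7, back to C4. The trifluoromethyl group ends up on C3, next to S2, and the varied group stays on C4, next to N5.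

Now what differs, reading the structures alone. In every member the varied group is joined straight to C4, one of the two atoms of the chain that take up a new bond. S2, the other such atom, is two bonds away from C4. Sorting by what is joined to C4 gives four sets. In the 3,5-difluorophenyl member, `Fc1cc(F)cc([C:4]#[N+:5][S-:2])c1`, C4 is joined to a carbon of a benzene ring. The two fluorines of that ring stand on carbons with a hydrogen-bearing ring carbon between each of them and the attachment point. In two members C4 is joined to a carbon bearing two oxygens: dimethoxymethyl, `COC([C:4]#[N+:5][S-:2])OC`, with two separate methoxy groups, and the member `[S-:2][N+:5]#[C:4]C1OCCO1`, where both oxygens belong to one ring. That ring has five atoms. In the methoxymethyl member, `COC[C:4]#[N+:5][S-:2]`, C4 is joined to a methylene carbon bearing one methoxy group. The last set has only carbon and hydrogen in the group: isobutyl, `CC(C)CC#[N+][S-]`, joined through a methylene carbon, and cyclobutyl, `[S-][N+]#CC1CCC1`, joined through a ring carbon. The cyclobutyl ring has four carbons.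

What is open: how high is the barrier for each member, how far have the two new bonds come at the transition state, and which quantity changes from member to member along with the barrier?

Barriers next. The level is ωB97M-V/def2-TZVP//B3LYP-D3(BJ)/def2-SVP in the gas phase and the energies are given in electronic energy, unless something else is named; a barrier is counted from the complex of the two partners. Start with the pair that holds the benzene ring: the barrier in electronic energy above the complex of the two partners at ωB97M-V/def2-TZVP//B3LYP-D3(BJ)/def2-SVP in the gas phase for the 3,5-difluorophenyl member, 11.5 kcal/mol, is higher than that for the 1,3-dioxolan-2-yl member, 10.2 kcal/mol. For the dimethoxymethyl and isobutyl pair, the barrier in electronic energy above the complex of the two partners at ωB97M-V/def2-TZVP//B3LYP-D3(BJ)/def2-SVP in the gas phase for the dimethoxymethyl member, 9.2 kcal/mol, and that for the isobutyl member, 9.1 kcal/mol, are about the same. The remaining pair is methoxymethyl and cyclobutyl: the barrier in electronic energy above the complex of the two partners at ωB97M-V/def2-TZVP//B3LYP-D3(BJ)/def2-SVP in the gas phase for the methoxymethyl member, 9.3 kcal/mol, and that for the cyclobutyl member, 9.0 kcal/mol, are about the same. Over the six members the calculation arrives at a range of 2.5 kcal/mol between the lowest and the highest value of the barrier in electronic energy above the complex of the two partners at ωB97M-V/def2-TZVP//B3LYP-D3(BJ)/def2-SVP in the gas phase in the series.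

First candidate to test against those barriers: the reaction energy, from the minimum at one end of the path to the minimum at the other. Across the series the barrier in electronic energy above the complex of the two partners at ωB97M-V/def2-TZVP//B3LYP-D3(BJ)/def2-SVP in the gas phase shows no usable straight-line relation with the reaction energy in electronic energy between the minima at the two ends of the path at ωB97M-V/def2-TZVP//B3LYP-D3(BJ)/def2-SVP in the gas phase.

On to the transition state itself. For what comes now, bond orders are Wiberg bond orders in the IAO basis and charges are IAO charges, at B3LYP-D3(BJ)/def2-SVP. Where on the path does it sit? The transition state is early in all six members. Which of the two new bonds has come further? Take the 3,5-difluorophenyl member: C4-C7 has covered 17% of the way to its product bond order at the transition state of the 3,5-difluorophenyl member, and S2-C3 has covered 17% of the way to its product bond order. At the transition state of the 3,5-difluorophenyl member, S2-C3 and C4-C7 are about equally far along. The dimethoxymethyl member is the other case to write down: C4-C7 has covered 17% of the way to its product bond order at the transition state of the dimethoxymethyl member, and S2-C3 has covered 15% of the way to its product bond order. C4-C7 and S2-C3 are about equally far along at the transition state of the dimethoxymethyl member.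

Now a length: S2-C3 at the transition state, the new bond at the sulfur end of the chain. In rising order of the length of S2-C3 at the transition state: the 3,5-difluorophenyl member, 2.72 Å, and the cyclobutyl member, 2.74 Å, and the isobutyl member, 2.74 Å, about the same; the methoxymethyl member, 2.79 Å, and the 1,3-dioxolan-2-yl member, 2.80 Å, and the dimethoxymethyl member, 2.80 Å, about the same. Does that distance go along with the barrier here?

Among the six members, in three of the five pairs that differ in both, the lower barrier in electronic energy above the complex of the two partners at ωB97M-V/def2-TZVP//B3LYP-D3(BJ)/def2-SVP in the gas phase goes with the longer S2-C3 distance at the transition state, in the other two with the shorter: the two do not go one way together; in two further pairs the barrier differs though that distance does not.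

Next up, the charges at the transition state, starting on C4, the atom that bears the varied group. The calculation puts 0.11 e on C4 at the transition state of the 3,5-difluorophenyl member, 0.05 e on C4 at the transition state of the 1,3-dioxolan-2-yl member and 0.07 e on C4 at the transition state of the dimethoxymethyl member. The remaining members carry 0.12 e on C4 at the transition state of the isobutyl member, 0.09 e on C4 at the transition state of the methoxymethyl member and 0.12 e on C4 at the transition state of the cyclobutyl member. Then the atom at the other end of the chain of three. The optimised structures have 0.09 e on S2 at the transition state of the 3,5-difluorophenyl member, 0.06 e on S2 at the transition state of the 1,3-dioxolan-2-yl member and 0.06 e on S2 at the transition state of the dimethoxymethyl member. For the other three members that charge comes to 0.03 e on S2 at the transition state of the isobutyl member, 0.04 e on S2 at the transition state of the methoxymethyl member and 0.03 e on S2 at the transition state of the cyclobutyl member. Does the charge on S2 at the transition state go along with the barrier?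

Among the six members, in every pair that differs in both, the lower barrier in electronic energy above the complex of the two partners at ωB97M-V/def2-TZVP//B3LYP-D3(BJ)/def2-SVP in the gas phase goes with the less positive charge on S2 at the transition state.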